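`CC[C:2]1=[CH:6][CH2:7][C:1](=O)[O:5][C@@H:9]1C`

Two bonds have to break in this reaction, C7-C1 and C9-O5, and the drawn structures show no bond forming between atoms that were unconnected. Four further bonds change their order. C7-C6 rises to a double bond, C2-C9 rises to a double bond and O5-C1 rises to a double bond, while C6-C2 drops to a single bond. The starting structure is `CC[C:2]1=[CH:6][CH2:7][C:1](=O)[O:5][C@@H:9]1C`, a six-membered cyclic ester. Its ring runs from the carbonyl carbon C1 through the ring oxygen O5 to C9, which carries a methyl group, then on to C2, which carries an ethyl group, and back through C6 and the methylene carbon C7. The ring double bond stands between C2 and C6. Loss of C1 with O5 and the carbonyl oxygen gives carbon dioxide, `O=C=O`. The four carbons C7, C6, C2 and C9 remain as a diene, with the ethyl group on C2, the methyl group on C9 and a methylene end at C7.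

Here the fork opens. The two paths go by name: the Z-alkene path ends in `[CH2:7]=[CH:6]/[C:2](=[CH:9]\C)CC`, the E-alkene path in `[CH2:7]=[CH:6]/[C:2](=[CH:9]/C)CC`. The two dienes differ in the arrangement about C2-C9 and in nothing else. Each path runs from the common reactant through one transition state. How high does each transition state stand? How do the two end points compare? And what, at the two saddle points, tells the paths apart?

Unless something else is named, an energy here is an electronic energy at ωB97M-V/def2-TZVP on geometries from B3LYP-D3(BJ)/def2-SVP in the gas phase, and a barrier is counted from the reactant at its lowest located minimum. The heights of the two transition states come next: going from the E-alkene path to the Z-alkene path raises the barrier in electronic energy above the reactant at its lowest located minimum at ωB97M-V/def2-TZVP//B3LYP-D3(BJ)/def2-SVP in the gas phase by 7.8 kcal/mol, from 42.9 kcal/mol to 50.7 kcal/mol. The E-alkene path is favoured over the Z-alkene path, of the paths computed. Then the end points of the two paths, each with its diene and carbon dioxide as separate molecules: the reaction energy in electronic energy between the separate, relaxed molecules of the two sides at ωB97M-V/def2-TZVP//B3LYP-D3(BJ)/def2-SVP in the gas phase on the E-alkene path, 5.0 kcal/mol, and that on the Z-alkene path, 5.9 kcal/mol, are about the same.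

Now the transition states themselves. The bond orders are of Wiberg's kind, in the IAO basis and the charges are IAO charges, at B3LYP-D3(BJ)/def2-SVP. Two bonds are breaking at each saddle point, C7-C1 and C9-O5. Which of them has come further on the Z-alkene path? At the Z-alkene transition state, C7-C1 is less advanced than C9-O5. And on the E-alkene path? C9-O5 is further along than C7-C1 at the E-alkene transition state. Where along the way from reactant to products does the saddle point stand? The transition state is central in both paths. Each breaking bond has two ends, C7 and C1 for one, C9 and O5 for the other. How do the paths compare in the progress of these bonds and in the charges on these four atoms? The two paths are about the same in the mean share of their change in bond order that the two breaking bonds have made, the charge on C7, the charge on C9, the charge on O5, the charge on C1 and the synchronicity, all at the transition state. One remaining pair of barriers belongs to the geometry optimisations themselves: the barrier in electronic energy above the reactant at its lowest located minimum at B3LYP-D3(BJ)/def2-SVP in the gas phase on the E-alkene path, 36.9 kcal/mol, is lower than that on the Z-alkene path, 43.9 kcal/mol.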